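`C[O:4][CH:5](N)[NH:2][CH:7](C)C`

Which bonds have to be made and which broken among O4, C5, N2 and C7 in `C[O:4][CH:5](N)[NH:2][CH:7](C)C>>[H]/[N:2]=[CH:5]/N.C[O:4][CH:7](C)C`? The steps of one class all share one pattern of changing bonds between the same elements; in this step a carbon-oxygen bond forms, a carbon-nitrogen bond breaks, a carbon-oxygen bond breaks and a carbon-nitrogen single bond becomes a double bond; the members are steps that start from one molecule, taken from two public data sets and computed anew. For the class it counts which bonds change and which of them share an atom, nothing else in the molecule; no member has more than 10 non-hydrogen atoms.

The reactant `C[O:4][CH:5](N)[NH:2][CH:7](C)C` is a single open-chain molecule. Its hub is C5, a carbon that carries one hydrogen and three heteroatoms: O4 of a methoxy group, the nitrogen of a free amino group, and N2. N2 carries one hydrogen and links C5 to C7. C7 is the middle carbon of an isopropyl group, with one hydrogen and two methyl groups on it. Four atoms take part in the bond changes, and C5-O4 and C7-N2 are the two bonds that break. C7-O4 is the new single bond, and it joins the methoxy oxygen to the isopropyl carbon. In the same step, C5-N2 rises to a double bond. At the saddle point, O4, C5, N2 and C7 make up a ring of four atoms. One molecule gives two. The first product, `[H]/[N:2]=[CH:5]/N`, is formamidine, where C5 bears a double bond to N2 beside its hydrogen and the amino group. The second, `C[O:4][CH:7](C)C`, is methyl isopropyl ether, where C7 now bears oxygen in the place of nitrogen.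

Measured from the minimum at the reactant end of the path, the two barriers share one level, B3LYP-D3(BJ)/def2-SVP in the gas phase, which also gave geometries and harmonic frequencies; in this class one molecule passes through the saddle point. At absolute zero the vibrations still hold energy, the zero-point energy; its change up to the saddle point corrects the electronic barrier. -4.8 kcal/mol: that is the correction of this step, whose barrier is 79.3 kcal/mol in electronic energy and 74.5 kcal/mol with zero-point energy. Counted over 134 of the class's steps, the correction has a median of -3.2 kcal/mol; the middle four fifths reach from -4.0 kcal/mol to -2.3 kcal/mol; the step told here lies under that range. To estimate a further step of this class, take 3.2 kcal/mol off its electronic barrier and expect to be within 0.9 kcal/mol, as for at least four in five counted steps. What the median correction gives here, 76.1 kcal/mol, misses the computed 74.5 kcal/mol by 1.6 kcal/mol: outside the margin.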